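The drawn structures define the problem: `N#Cc1ccc(N2CC[C@@](c3ccccc3)([OH:2])C2)cc1Cl.Cn1cc[n+:5]([C:1](C)=O)c1.CC(=O)[O-:4]>>C[C:1](=O)[O:2][C@]1(c2ccccc2)CCN(c2ccc(C#N)c(Cl)c2)C1.CC(=O)[OH:4].Cn1cc[n:5]c1`. On the left, the substrate carries a hydroxyl group, O2 bonded to H2, on a carbon of a five-membered nitrogen ring. That same carbon bears a phenyl group, and the ring nitrogen bears an aryl ring with a cyano group and a chlorine atom. In the acetyl methylimidazolium, the ring nitrogen N5 has a formal positive charge and is bonded to the acetyl carbon C1. The acetate has its formal negative charge on O4. On the right stand the ester, with O2 bonded to C1, then acetic acid, with the former H2 on O4, and neutral methylimidazole. Across the arrow, O2-C1 forms, H2-O4 forms, C1-N5 breaks and O2-H2 breaks.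

The change drawn is an acyl transfer from an acyl imidazolium ion to an alcohol, with a carboxylate taking the proton.

The forecaster was given the structures, the bonds that change, the method and the questions, but no number. The forecaster reasoned that the acetyl methylimidazolium was very electrophilic and that this would keep the barrier low. It expected the reactants to lie as a tight ion pair, with part of that stabilisation retained at the transition state. The tertiary carbon with its phenyl group and ring was expected to impede the approach to C1. The forecaster also reasoned that the alcohol had to lose its proton in step with the attack. From these opposing points the forecaster judged the height of the barrier.

Acetate was thought to be a far weaker base than an alkoxide, and it reasoned that the proton could leave only once O2 had donated substantially into C1. The forecaster expected O2 to be well bonded at the transition state, with O2-C1 partial but advanced. The forecaster reasoned that O2 would become very acidic as it bonded, and it expected the proton to sit mostly on acetate.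

OrbMol v2 (a neural network potential) supplied the geometries and energies. The potential approximates ωB97M-V/def2-TZVPD. A small network trained on similar steps at the potential's target DFT level corrected each electronic energy. Barriers count from the path's first minimum, in gas-phase electronic energy; in that minimum the molecules form one complex.

For this step the calculation yields a barrier that comes to 8.2 kcal/mol. The blind forecast of 15.0 kcal/mol for the barrier ended up 6.8 kcal/mol too high. For the step as a whole, the figure is a -18.0 kcal/mol reaction energy between the minima at either end, the products lying together as one complex. Just one starting arrangement and conformer of the partners was followed.

The geometries come next. GFN2-xTB yielded the Wiberg bond orders. For the bond to the methylimidazole nitrogen, the optimised structures pair C1-N5 at 1.46 Å at the start of the path with C1-N5 measuring 1.50 Å at the saddle point. Beside these stands a bond order of 0.84 for C1-N5. The hydroxyl group shows O2-H2 of length 1.01 Å at the reactant end of the path and O2-H2 at 1.37 Å at the saddle, and with them goes a bond order of 0.23 for O2-H2.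

At the acyl carbon, the calculation sets O2-C1 at 1.37 Å in the path's last minimum against O2-C1 at 2.00 Å in the transition state. The forecast of 1.75 Å for O2-C1 was 0.25 Å too short. The saddle point there carries a bond order of 0.31 for O2-C1.

The remaining question concerns the acetate oxygen, where the saddle point has a bond order of 0.60 for H2-O4. The computed distances on that side are H2-O4 at 0.98 Å at the product end and H2-O4 at 1.09 Å at the saddle. The guess of 1.12 Å for H2-O4 came out 0.03 Å too long. Zero-point energy is not part of the electronic energies, and a hydrogen moves in this step. The path ends with the imidazole off the carbon, and a shallow adduct in between cannot be ruled out at the reference level.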